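`CS[C:9]([O:8][CH2:1][C:5](C)=[CH2:7])=[S:3]`

The ring in which the bonds change is, at the saddle point, a boat of six atoms, S3, C9, O8, C1, C5 and C7, in this reaction: `CS[C:9]([O:8][CH2:1][C:5](C)=[CH2:7])=[S:3]>>CS[C:9](=[O:8])[S:3][CH2:7][C:5](C)=[CH2:1]`.

The step drawn here, read from left to right, is a concerted [3,3] rearrangement of an O-allylic thiono compound to the S-allylic thiolo compound.

Own notes on the reactant: C9 carries three groups, namely sulfur S3 by a double bond, a methylsulfanyl group by a single bond, and oxygen O8 by a single bond. O8 is joined to the methylene carbon C1, and C1 is joined to C5. C5 bears a methyl group and is double-bonded to the methylene end C7. In this step S3-C7 forms and O8-C1 breaks. C9-O8 rises to a double bond and S3-C9 drops to a single bond. On the carbon side, C1-C5 rises to a double bond and C5-C7 drops to a single bond. New in the product: C9 is a carbonyl carbon bearing two sulfur atoms, S3 bears C7, and C1 is the methylene end of the double bond.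

One level throughout, B3LYP-D3(BJ)/def2-SVP, geometries and harmonic frequencies included; 298.15 K, an ideal gas at 1 atm; in this class one molecule passes through the saddle point; each barrier is taken from the reactant at its lowest located minimum.

From electronic to Gibbs free energy a barrier adds three changes: zero-point energy, thermal enthalpy, and entropy times minus the temperature.

This step's barrier is 26.4 kcal/mol in electronic energy and 25.6 kcal/mol in free energy: a correction of -0.8 kcal/mol.

Four in five of 236 counted steps of the class show a correction from -1.6 kcal/mol to -0.1 kcal/mol, median -0.9 kcal/mol; this step's correction lies inside that range.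

On a further step of the class take 0.9 kcal/mol off the electronic barrier and keep a margin of 0.8 kcal/mol: that held in at least four of five counted steps.

For this step the median correction gives 25.5 kcal/mol, the computed barrier 25.6 kcal/mol: a gap of 0.1 kcal/mol, inside the margin.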